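Only one position varies in this series: the para position of a benzene ring whose opposite carbon holds a five-membered ring of one carbon and four nitrogens. Twelve groups are tried there: methoxymethyl, 3-chlorophenyl, cyclobutyl, ethoxy, difluoromethyl, phenyl, 4-chlorophenyl, 2-fluorophenyl, cyclopropyl, isopropoxy, 4-bromophenyl and 3-fluorophenyl.

What do all twelve share? Take the methoxymethyl member, `COCc1ccc(-[c:6]2[n:9][n:7][n:1](C)[n:3]2)cc1`, as the example; its labels carry over to every member. Its reaction is `COCc1ccc(-[c:6]2[n:9][n:7][n:1](C)[n:3]2)cc1>>COCc1ccc([C:6]#[N+:3][N-:1]C)cc1.[N:9]#[N:7]`. C6 is the ring carbon that holds the benzene ring, and N1 holds the methyl group. C6-N9 breaks and N1-N7 breaks, and N7 and N9 leave as `[N:9]#[N:7]`. What stays behind is the open chain `C[N-:1][N+:3]#[C:6]c1ccc(COC)cc1`, with C6, N3 and N1 in a row, a formal positive charge on N3 and a formal negative charge on N1. C6-N3 is drawn there as a triple bond, and N7-N9 is drawn as a triple bond in the departing molecule.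

Where does the difference between members sit? The varied group stands across the benzene ring from the carbon bonded to C6, and it touches none of the labelled atoms. As drawn, the members fall into four sets. Six carry a second benzene ring at the varied position: phenyl, 2-fluorophenyl, 3-fluorophenyl, 3-chlorophenyl, 4-chlorophenyl and 4-bromophenyl, the third of them drawn as `Cn1nnc(-c2ccc(-c3cccc(F)c3)cc2)n1`. Two carry a saturated carbon ring, cyclopropyl and cyclobutyl. Two are joined through oxygen, ethoxy and isopropoxy. Two are joined through a single carbon that holds oxygen or fluorine, methoxymethyl and difluoromethyl.

What has to be known now? First, whether the barrier differs from set to set, and only then whether another quantity changes from member to member. Barriers are counted from the minimum at the reactant end of the path; unless something else is named they are given in electronic energy, in the gas phase, at ωB97M-V/def2-TZVP//B3LYP-D3(BJ)/def2-SVP.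

Does the barrier hold steady when the set changes? Setting one set against another, the barrier in electronic energy above the minimum at the reactant end of the path at ωB97M-V/def2-TZVP//B3LYP-D3(BJ)/def2-SVP in the gas phase for the methoxymethyl member, 51.7 kcal/mol, and that for the 3-chlorophenyl member, 52.1 kcal/mol, are about the same. A saturated ring meets an oxygen link in the next pair: the barrier in electronic energy above the minimum at the reactant end of the path at ωB97M-V/def2-TZVP//B3LYP-D3(BJ)/def2-SVP in the gas phase for the cyclobutyl member, 51.6 kcal/mol, and that for the ethoxy member, 51.3 kcal/mol, are about the same. The fluorine-bearing carbon meets the unsubstituted second benzene ring: the barrier in electronic energy above the minimum at the reactant end of the path at ωB97M-V/def2-TZVP//B3LYP-D3(BJ)/def2-SVP in the gas phase for the difluoromethyl member, 52.3 kcal/mol, and that for the phenyl member, 51.8 kcal/mol, are about the same. And inside the set with a second benzene ring, where only the halogen and its place vary? The barrier in electronic energy above the minimum at the reactant end of the path at ωB97M-V/def2-TZVP//B3LYP-D3(BJ)/def2-SVP in the gas phase for the 4-chlorophenyl member, 52.0 kcal/mol, and that for the 2-fluorophenyl member, 51.8 kcal/mol, are about the same. Another pair from that set: the barrier in electronic energy above the minimum at the reactant end of the path at ωB97M-V/def2-TZVP//B3LYP-D3(BJ)/def2-SVP in the gas phase for the 4-bromophenyl member, 52.0 kcal/mol, and that for the 3-fluorophenyl member, 52.0 kcal/mol, are about the same. The remaining saturated ring and oxygen link complete the pairs: the barrier in electronic energy above the minimum at the reactant end of the path at ωB97M-V/def2-TZVP//B3LYP-D3(BJ)/def2-SVP in the gas phase for the cyclopropyl member, 51.5 kcal/mol, and that for the isopropoxy member, 51.2 kcal/mol, are about the same. How wide is the whole spread? Across the twelve members the calculation finds a range of 1.1 kcal/mol between the lowest and the highest value of the barrier in electronic energy above the minimum at the reactant end of the path at ωB97M-V/def2-TZVP//B3LYP-D3(BJ)/def2-SVP in the gas phase in the series.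

Now the reaction energy, which compares the two ends of each path. In rising order of the reaction energy in electronic energy between the minima at the two ends of the path at ωB97M-V/def2-TZVP//B3LYP-D3(BJ)/def2-SVP in the gas phase: the isopropoxy member, 26.3 kcal/mol, and the ethoxy member, 26.4 kcal/mol, and the cyclobutyl member, 26.6 kcal/mol, and the cyclopropyl member, 26.6 kcal/mol, and the methoxymethyl member, 26.8 kcal/mol, and the phenyl member, 26.9 kcal/mol, and the 2-fluorophenyl member, 27.0 kcal/mol, and the 3-fluorophenyl member, 27.2 kcal/mol, and the 4-bromophenyl member, 27.2 kcal/mol, and the 4-chlorophenyl member, 27.2 kcal/mol, about the same; the 3-chlorophenyl member, 28.5 kcal/mol, and the difluoromethyl member, 28.5 kcal/mol, about the same.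

Next comes the saddle point itself, and a sceptic asks what is meant by progress there. Bond orders are Wiberg bond orders in the IAO basis, at B3LYP-D3(BJ)/def2-SVP. On that footing, the transition state is late in all twelve members. How far have the two breaking bonds come, then? Take one member with an oxygen link and one with a fluorine-bearing carbon. On average the two breaking bonds stand at 68% of their change in bond order at the transition state of the isopropoxy member. On average the two breaking bonds stand at 69% of their change in bond order at the transition state of the difluoromethyl member.

And the distances behind those figures? C6-N9 and N1-N7 are the two to measure. The optimised isopropoxy structure has C6-N9 at 1.83 Å and N1-N7 at 2.12 Å at the transition state of the isopropoxy member. The difluoromethyl structure has C6-N9 at 1.83 Å and N1-N7 at 2.18 Å at the transition state of the difluoromethyl member.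

One question remains for the same pair: how evenly do the bonds change? The calculation assigns the isopropoxy member a synchronicity of 0.92 at the transition state of the isopropoxy member. The difluoromethyl member comes out with a synchronicity of 0.91 at the transition state of the difluoromethyl member.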